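Bonds to track in `CO[C:10]1=[CH:9][CH2:4][CH2:7][CH:11]=[C:1]1C.[CH:12]#[CH:3]>>CO[c:10]1[cH:9][cH:4][cH:7][cH:11][c:1]1C.[CH2:12]=[CH2:3]`: H4-C12 and H7-C3 form, H4-C4 and C7-H7 break. So H4 goes from C4 to C12, and H7 goes from C7 to C3. C4 and C7 are neighbours in the six-membered ring, and both carry the hydrogens that move. The acceptor side is the two-carbon molecule on the left: C12-C3 is drawn triple there and double on the right. The methoxy group stays on C10 and the methyl group stays on C1.

The step drawn here, read from left to right, is a transfer of two hydrogens from a cyclohexadiene to an alkyne, drawn as one step.

The saddle point and the minima on both sides were optimised at B3LYP-D3(BJ)/def2-SVP. Every other level here is a single point on those geometries. Open questions for my notes: how high does the saddle point lie above the separated molecules, and how far does that number differ from level to level? What does the reaction energy come to at each level?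

Here the level is B3LYP-D3(BJ)/def2-SVP in the gas phase, energies are told in electronic energy and a barrier is measured from the separated molecules, save where something else is named. Start with the level that found the structures, where the calculation gives a 23.5 kcal/mol barrier at B3LYP-D3(BJ)/def2-SVP in the gas phase, in electronic energy, above the separated molecules. The single points begin with a 29.6 kcal/mol barrier at B3LYP/6-31G(d)//B3LYP-D3(BJ)/def2-SVP in the gas phase, in electronic energy, above the separated molecules. Keeping the basis set of the optimisation, another functional yields a 20.6 kcal/mol barrier at PBE0-D3(BJ)/def2-SVP//B3LYP-D3(BJ)/def2-SVP in the gas phase, in electronic energy, above the separated molecules. One further functional appears with two basis sets, and the first of them brings a 33.8 kcal/mol barrier at M06-2X/6-311+G(d,p)//B3LYP-D3(BJ)/def2-SVP in the gas phase, in electronic energy, above the separated molecules. Its second basis set brings a 33.9 kcal/mol barrier at M06-2X/def2-TZVP//B3LYP-D3(BJ)/def2-SVP in the gas phase, in electronic energy, above the separated molecules. The list closes with a 34.5 kcal/mol barrier at ωB97M-V/def2-TZVP//B3LYP-D3(BJ)/def2-SVP in the gas phase, in electronic energy, above the separated molecules.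

Now the reaction energies, in the same order of levels. The geometry's own level has a -54.3 kcal/mol reaction energy at B3LYP-D3(BJ)/def2-SVP in the gas phase, in electronic energy, between the separate, relaxed molecules of the two sides. Next on my list stands a -55.5 kcal/mol reaction energy at B3LYP/6-31G(d)//B3LYP-D3(BJ)/def2-SVP in the gas phase, in electronic energy, between the separate, relaxed molecules of the two sides. Then comes a -54.6 kcal/mol reaction energy at PBE0-D3(BJ)/def2-SVP//B3LYP-D3(BJ)/def2-SVP in the gas phase, in electronic energy, between the separate, relaxed molecules of the two sides. The pair with one functional opens with a -47.9 kcal/mol reaction energy at M06-2X/6-311+G(d,p)//B3LYP-D3(BJ)/def2-SVP in the gas phase, in electronic energy, between the separate, relaxed molecules of the two sides. Its partner has a -48.7 kcal/mol reaction energy at M06-2X/def2-TZVP//B3LYP-D3(BJ)/def2-SVP in the gas phase, in electronic energy, between the separate, relaxed molecules of the two sides. The final entry is a -48.9 kcal/mol reaction energy at ωB97M-V/def2-TZVP//B3LYP-D3(BJ)/def2-SVP in the gas phase, in electronic energy, between the separate, relaxed molecules of the two sides.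

Back to the saddle point, this time as shifts against the level of the geometry, entry by entry. Taking the same order again, set against B3LYP-D3(BJ)/def2-SVP, B3LYP/6-31G(d)//B3LYP-D3(BJ)/def2-SVP raises the barrier, counted from the separated molecules, by 6.1 kcal/mol; both barriers are in electronic energy in the gas phase. For the entry on the optimisation's basis set, set against B3LYP-D3(BJ)/def2-SVP, PBE0-D3(BJ)/def2-SVP//B3LYP-D3(BJ)/def2-SVP lowers the barrier, counted from the separated molecules, by 2.9 kcal/mol; both barriers are in electronic energy in the gas phase. Turning to the pair, set against B3LYP-D3(BJ)/def2-SVP, M06-2X/6-311+G(d,p)//B3LYP-D3(BJ)/def2-SVP raises the barrier, counted from the separated molecules, by 10.3 kcal/mol; both barriers are in electronic energy in the gas phase. For its partner, set against B3LYP-D3(BJ)/def2-SVP, M06-2X/def2-TZVP//B3LYP-D3(BJ)/def2-SVP raises the barrier, counted from the separated molecules, by 10.4 kcal/mol; both barriers are in electronic energy in the gas phase. And for the final entry, set against B3LYP-D3(BJ)/def2-SVP, ωB97M-V/def2-TZVP//B3LYP-D3(BJ)/def2-SVP raises the barrier, counted from the separated molecules, by 11.0 kcal/mol; both barriers are in electronic energy in the gas phase.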